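I look at the drawing first: `[SH-:9].C[CH:1](C)[N+:5](C)(C)C>>C[CH:1](C)[SH:9].C[N:5](C)C`. C1 carries two methyl groups, one hydrogen and N5, so it is a secondary carbon. N5 carries three methyl groups besides C1. That gives N5 four carbon neighbours and a formal positive charge. The cation is `CC(C)[N+](C)(C)C`. The anion is `[SH-:9]`, with its formal negative charge on S9. On the right stand `CC(C)S` and `CN(C)C`, both without formal charge.

Which bonds change? Two of them. S9-C1 forms and C1-N5 breaks. I fix that and move on.

As drawn, from left to right, this step is a bimolecular nucleophilic substitution at an onium salt by an anion.

Before any number, I take up the forecaster's reasoning. The forecaster expected the two methyl groups on C1 to obstruct sulfur on its way in. It reasoned, mistakenly, that the three methyl groups on N5 would add to that obstruction; they lie on the far side of C1 from the incoming sulfur. It thought that the ammonium group would leave readily, since its departure would relieve the positive charge. It reasoned that a soft and polarizable sulfur would cope with a tight approach. It argued that a start from the ion pair would add the cost of breaking up that attraction. It expected a moderate barrier, somewhat above that of a primary carbon. The forecaster reasoned that an anion and a cation would end as two neutral molecules. It argued that these would be considerably more stable than an ion pair. It expected a clearly downhill reaction.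

Now I want the height of the pass. The setting, unless another is named: electronic energy, ωB97M-V/def2-TZVP//B3LYP-D3(BJ)/ma-def2-SVP (with p functions on hydrogen), a conductor-like polarizable continuum model of acetonitrile, with a barrier measured from the complex of the two partners; the geometries were optimised in that medium too.

I begin with the bare electronic energy. The calculation gives a barrier of 34.6 kcal/mol at ωB97M-V/def2-TZVP//B3LYP-D3(BJ)/ma-def2-SVP (with p functions on hydrogen) in a conductor-like polarizable continuum model of acetonitrile, in electronic energy, above the complex of the two partners. The blind forecast of 18.0 kcal/mol for the barrier in electronic energy above the complex of the two partners at ωB97M-V/def2-TZVP//B3LYP-D3(BJ)/ma-def2-SVP (with p functions on hydrogen) in a conductor-like polarizable continuum model of acetonitrile turned out 16.6 kcal/mol too low.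

That is my starting value, and I go through the kinds of energy one at a time. First I write down a barrier of 31.8 kcal/mol at ωB97M-V/def2-TZVP//B3LYP-D3(BJ)/ma-def2-SVP (with p functions on hydrogen) in a conductor-like polarizable continuum model of acetonitrile, in electronic energy with zero-point energy, above the complex of the two partners. Next I note a barrier of 31.6 kcal/mol at ωB97M-V/def2-TZVP//B3LYP-D3(BJ)/ma-def2-SVP (with p functions on hydrogen) in a conductor-like polarizable continuum model of acetonitrile, in enthalpy, above the complex of the two partners. Then I get a barrier of 33.6 kcal/mol at ωB97M-V/def2-TZVP//B3LYP-D3(BJ)/ma-def2-SVP (with p functions on hydrogen) in a conductor-like polarizable continuum model of acetonitrile, in free energy (harmonic, 1 atm), above the complex of the two partners.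

The soft modes need a word. The treatment of low modes after Grimme gives each vibration an entropy between that of a harmonic oscillator and that of a free rotor, closer to the rotor the softer the vibration, while zero-point energy and enthalpy stay harmonic. Applied here, it yields a barrier of 32.3 kcal/mol at ωB97M-V/def2-TZVP//B3LYP-D3(BJ)/ma-def2-SVP (with p functions on hydrogen) in a conductor-like polarizable continuum model of acetonitrile, in free energy (low modes after Grimme, 1 atm), above the complex of the two partners.

The standard state is the last switch. The harmonic treatment then stands at a barrier of 33.6 kcal/mol at ωB97M-V/def2-TZVP//B3LYP-D3(BJ)/ma-def2-SVP (with p functions on hydrogen) in a conductor-like polarizable continuum model of acetonitrile, in free energy (harmonic, 1 M), above the complex of the two partners. The low-mode treatment stands at a barrier of 32.3 kcal/mol at ωB97M-V/def2-TZVP//B3LYP-D3(BJ)/ma-def2-SVP (with p functions on hydrogen) in a conductor-like polarizable continuum model of acetonitrile, in free energy (low modes after Grimme, 1 M), above the complex of the two partners.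

Now I change the level of theory. One set of structures, the saddle point and the minima on both sides as optimised at B3LYP-D3(BJ)/ma-def2-SVP (with p functions on hydrogen), gives a barrier in electronic energy above the complex of the two partners in a conductor-like polarizable continuum model of acetonitrile of 29.3 kcal/mol at B3LYP-D3(BJ)/ma-def2-SVP (with p functions on hydrogen), 27.3 kcal/mol at B3LYP-D3(BJ)/def2-TZVP, 31.6 kcal/mol at PBE0-D3(BJ)/def2-TZVP and 34.6 kcal/mol at ωB97M-V/def2-TZVP.

One question remains: where does the step lead? The geometry's own level gives a reaction energy of 0.9 kcal/mol at B3LYP-D3(BJ)/ma-def2-SVP (with p functions on hydrogen) in a conductor-like polarizable continuum model of acetonitrile, in electronic energy, between the minima at the two ends of the path. The step ends with a reaction energy of -2.5 kcal/mol at ωB97M-V/def2-TZVP//B3LYP-D3(BJ)/ma-def2-SVP (with p functions on hydrogen) in a conductor-like polarizable continuum model of acetonitrile, in electronic energy, between the minima at the two ends of the path. The blind forecast of -32.0 kcal/mol for the reaction energy in electronic energy between the minima at the two ends of the path at ωB97M-V/def2-TZVP//B3LYP-D3(BJ)/ma-def2-SVP (with p functions on hydrogen) in a conductor-like polarizable continuum model of acetonitrile turned out 29.5 kcal/mol too low.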